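`C[C@:2]1([C:9](=O)C2CC2)[CH:3]=[CH:6][CH:8]=[CH:4]1`

Two groups sit on the ring carbon C2 of the reactant in `C[C@:2]1([C:9](=O)C2CC2)[CH:3]=[CH:6][CH:8]=[CH:4]1>>C[C:2]1=[CH:4][CH:8]=[CH:6][C@@H:3]1[C:9](=O)C1CC1`: a methyl group and a cyclopropanecarbonyl group, attached through its carbonyl carbon C9. As drawn, from left to right, this step is a [1,5]-sigmatropic shift of an acyl group around a cyclopentadiene ring. The ring of the reactant holds five carbons, in the order C2, C3, C6, C8, C4. C2 is its one saturated member: it bears no hydrogen, and its four bonds run to the methyl carbon, to C9, to C3 and to C4. Its two ring neighbours, C3 and C4, each carry one hydrogen, and each is an end of the diene: C3 is doubly bonded to C6, C4 to C8, and C6-C8 is the single bond that links the two double bonds. C6 and C8 each carry one hydrogen as well. C9 bears the carbonyl oxygen and the cyclopropyl ring, and it is attached to the ring of the diene through C2 alone. Between reactant and product one bond breaks and one forms. C9-C2 breaks and C9-C3 forms, so that the acyl group passes from C2 to the neighbouring ring carbon C3. The double bonds of the ring are rearranged in the same step: C3-C6 drops to a single bond, C8-C4 drops to a single bond, C6-C8 rises to a double bond and C2-C4 rises to a double bond. The cyclopropyl ring, the carbonyl group and the methyl group undergo no change of their own, and every hydrogen stays on its carbon. In the product the saturated ring carbon is C3, which bears its hydrogen and the acyl group and is a stereocentre as drawn, and C2 bears the methyl group on its new double bond to C4. Both barriers are electronic energies in the gas phase, counted from the reactant at its lowest located minimum, on geometries from B3LYP-D3(BJ)/def2-SVP. Between B3LYP-D3(BJ)/def2-SVP and B3LYP-D3(BJ)/def2-TZVP this step's barrier moves by +0.3 kcal/mol: from 20.2 kcal/mol to 20.5 kcal/mol. That move has a median of +0.3 kcal/mol in its class (136 steps computed alike) and runs from -0.4 kcal/mol to +0.8 kcal/mol in eight of ten: this step lies inside that span. The class's median move, +0.3 kcal/mol, is small: what counts on a next step of this class computed alike is the allowance: the barrier at B3LYP-D3(BJ)/def2-SVP with the median added came within 0.7 kcal/mol of the barrier at B3LYP-D3(BJ)/def2-TZVP in eight of ten or more of these steps. On this step itself 20.2 kcal/mol with the median added gives 20.5 kcal/mol, 0.0 kcal/mol from the 20.5 kcal/mol at B3LYP-D3(BJ)/def2-TZVP: within that allowance; without the median added the miss is 0.3 kcal/mol; this step is itself among the 136 steps counted.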